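What sits on the reacting atoms, as drawn? The reaction is `c1cc(C(=O)Nc2nnnn2NCc2c(c(Cl)ccc2)Cl)ccc1-[c:3]1[n:8][n:11][c:7]([n:9][n:10]1)C.[CH:2](=[CH2:1])OC>>c1cc(ccc1C(=O)Nc1nnnn1NCc1cccc(Cl)c1Cl)[C@@:3]12[CH2:1][C@@H:2]([C@@:7]([N:9]=[N:10]2)(C)[N:11]=[N:8]1)OC`. In the ring of the substrate, C7 bears a methyl group and C3 bears an aryl ring, whose para position carries an amide group. In the methyl vinyl ether, C2 bears the methoxy group and C1 is a methylene end. As drawn, the step is a cycloaddition of an alkene to a tetrazine, as far as the bicycle that still holds nitrogen.

Which bonds have to change? Two bonds form, C3-C1 and C7-C2. In the product, C1-C2 is a single bond, N10-C3, C3-N8, C7-N9 and C7-N11 are single bonds, and N9-N10 and N8-N11 are double bonds.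

What should one expect from the structures? The forecaster was shown the structures, the bonds that change, the method and what was asked, and no number. The forecaster reasoned that the methoxy group would raise the alkene's highest filled orbital and make C1 the nucleophilic end. It thought that C1 should attack C3, where the aryl group with its amide would help accept charge. It judged C7 to be the less electrophilic position, approached by the oxygen-bearing C2. The forecaster expected a transition state with C3-C1 shorter than C7-C2. For the barrier, the forecaster reasoned that the methoxy group would help through stronger orbital interaction. It expected the methyl and aryl groups to add some cost at the attacked carbons. It thought that aryl conjugation would be partly lost as C3 pyramidalised.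

What can test all this? OrbMol v2 (a neural network potential) supplied the energies and structures. The potential mimics ωB97M-V/def2-TZVPD. A small network taught on related steps at the potential's target DFT level corrected geometries and energies alike. Barriers are counted from the separated molecules, in gas-phase electronic energy.

How long are the two forming bonds at the transition state? The computed structure has lengths of 1.98 Å for C3-C1 and 2.30 Å for C7-C2 in the transition state. The guess of 2.08 Å for C3-C1 turned out 0.10 Å too long. The forecast of 2.40 Å for C7-C2 came out 0.10 Å too long. What is the yardstick for those distances? The bicycle has a C3-C1 distance of 1.55 Å in the path's last minimum, with C7-C2 measuring 1.56 Å at the end of the path.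

What do bond orders add? GFN2-xTB provided charges and Wiberg bond orders. The calculation assigns C3-C1 with a bond order of 0.42 in the transition state, beside C7-C2 with a bond order of 0.22. The bonds that are drawn as double in one of the pictures appear as C1-C2 with a bond order of 1.44, N9-N10 with a bond order of 1.54 and N8-N11 with a bond order of 1.55.

Which partner gives electrons? The methyl vinyl ether has given up electron density at the saddle point, and the substrate has taken up electron density at the saddle point.

How high is the step? The computation gives a barrier of 13.7 kcal/mol. The blind guess of 12.0 kcal/mol for the barrier came out 1.7 kcal/mol too low. What remains once the bicycle has formed? This step has an energy of reaction of -20.5 kcal/mol, between the separated, relaxed molecules of both sides. A single starting conformer underlies the barrier.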